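`[H]/N=C(/C)C1C[CH:3]1[C:9](=O)[NH2:2]>>[H]/N=C(/C)C1C[CH2:3]1.O=[C:9]=[NH:2]`

The reactant as drawn is a cyclopropane ring with two substituents on neighbouring ring carbons: a methyl ketimine group and a primary amide group. On the product side the ring keeps the imine arm and carries a hydrogen where the amide sat, and isocyanic acid stands apart. C3-H2 forms, while N2-H2 and C3-C9 break. In the calculation, where the path ends, the product molecules lie side by side in one complex.

The Wiberg bond orders (IAO basis, at B3LYP-D3(BJ)/def2-SVP) of the bonds that change, each at the reactant end of the path, at the transition state and at the product end: C3-H2 0.00, 0.45, 0.95; N2-H2 0.91, 0.29, 0.00; C3-C9 0.98, 0.55, 0.00; C9-N2 1.20, 1.52, 1.99.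

N2-H2 is one of the two bonds from the amide nitrogen to hydrogen, and C3-C9 ties the carbonyl carbon to the three-membered ring; of the bonds that form or break, N2-H2, which breaks, has come furthest at the transition state, 69% of its change in bond order, and C3-C9, which breaks, least, 44%. Over the bonds that form or break (C3-H2, N2-H2 and C3-C9), and not over those that only change their order, the synchronicity at the transition state comes to 0.86; at 1 all of them would have gone through the same share of their change in bond order. H2 is the hydrogen that crosses the four-atom ring of reacting atoms from N2 to C3. The transition state has a single imaginary frequency of 1286i cm-1; of the stretching of the three forming and breaking bonds in that mode C3-H2 and N2-H2 make up the largest shares, 50% and 48%.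

Again reactant end, transition state, product end of the path: the named atoms' IAO charges, at B3LYP-D3(BJ)/def2-SVP, in e: H2 0.26, 0.31, 0.14; N2 -0.49, -0.59, -0.48; C9 0.43, 0.47, 0.52; C3 -0.16, -0.31, -0.25.

C3 is the ring carbon that holds the amide group at the start and the former H2 at the end, with the ring methylene and the imine-bearing carbon as its ring neighbours. The computed charges show that on the way to the transition state C3 has become more negative by 0.15 e: the largest such shift among the named atoms. Signs left aside, there is more charge on the named atoms at the transition state than at the reactant end of the path or at the product end.

For the amide group leaving the cyclopropane as isocyanic acid, the calculation finds a 79.0 kcal/mol barrier in electronic energy above the minimum at the reactant end of the path at ωB97M-V/def2-TZVP//B3LYP-D3(BJ)/def2-SVP in the gas phase.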